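A: The bonds to make and break can be read from `CCC[Si-:7](CCC)[S@H+:9]C>>CCC[SiH:7](CCC)[S:9]C`: Si7-H9 forms and S9-H9 breaks.

B: What else does the drawing carry on each side?

A: On the left, Si7 holds two propyl groups and a formal negative charge, S9 holds a methyl group, H9 and a formal positive charge, and Si7-S9 joins the two atoms. On the right, both formal charges are gone and the former H9 is bonded to Si7.

B: What kind of step are we looking at?

A: The step drawn here, read from left to right, is a shift of a hydrogen from sulfur to silicon in the Lewis adduct of a silylene with a single thiol molecule, the second half of the insertion into the S-H bond, computed in the gas phase.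

B: Two questions stay open. How high is the saddle point for this hydrogen shift, and how far does that number differ from level to level?

A: Start where the geometry was found. The saddle point and the minima on both sides were optimised at B3LYP-D3(BJ)/def2-SVP, and each other level is a single point on those structures.

B: Then fix the convention.

A: The level is B3LYP-D3(BJ)/def2-SVP in the gas phase, the energies are given in electronic energy and a barrier is counted from the reactant at its lowest located minimum, unless something else is named.

B: What does the geometry's own level give for the step?

A: The calculation gives a barrier that comes to 10.8 kcal/mol above the reactant at its lowest located minimum, in electronic energy at B3LYP-D3(BJ)/def2-SVP in the gas phase. For the whole step there is a -53.5 kcal/mol reaction energy between the reactant and the product, each at its lowest located minimum, in electronic energy at B3LYP-D3(BJ)/def2-SVP in the gas phase.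

B: Now the single points, one name after another. What comes out at B3LYP/6-31G(d)?

A: This hydrogen shift has a barrier that comes to 11.0 kcal/mol above the reactant at its lowest located minimum, in electronic energy at B3LYP/6-31G(d)//B3LYP-D3(BJ)/def2-SVP in the gas phase. Its two ends are separated by a -56.9 kcal/mol reaction energy between the reactant and the product, each at its lowest located minimum, in electronic energy at B3LYP/6-31G(d)//B3LYP-D3(BJ)/def2-SVP in the gas phase.

B: And set against the reference?

A: With B3LYP-D3(BJ)/def2-SVP as the reference, B3LYP/6-31G(d)//B3LYP-D3(BJ)/def2-SVP moves the barrier, counted from the reactant at its lowest located minimum, by no more than 0.2 kcal/mol, in electronic energy in the gas phase: the two values count as about the same.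

B: Next name, smaller basis set named first: what about M06-2X/6-31G(d)?

A: There the step has a barrier that comes to 13.6 kcal/mol above the reactant at its lowest located minimum, in electronic energy at M06-2X/6-31G(d)//B3LYP-D3(BJ)/def2-SVP in the gas phase. Its two ends show a -56.6 kcal/mol reaction energy between the reactant and the product, each at its lowest located minimum, in electronic energy at M06-2X/6-31G(d)//B3LYP-D3(BJ)/def2-SVP in the gas phase.

B: How far is that from the reference?

A: With B3LYP-D3(BJ)/def2-SVP as the reference, M06-2X/6-31G(d)//B3LYP-D3(BJ)/def2-SVP gives a barrier, counted from the reactant at its lowest located minimum, that is 2.8 kcal/mol higher, in electronic energy in the gas phase.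

B: Keep that name and change the basis set. What does M06-2X/6-311+G(d,p) say?

A: The saddle point now stands at a barrier that comes to 13.0 kcal/mol above the reactant at its lowest located minimum, in electronic energy at M06-2X/6-311+G(d,p)//B3LYP-D3(BJ)/def2-SVP in the gas phase. The step as a whole carries a -54.2 kcal/mol reaction energy between the reactant and the product, each at its lowest located minimum, in electronic energy at M06-2X/6-311+G(d,p)//B3LYP-D3(BJ)/def2-SVP in the gas phase.

B: And the shift?

A: With B3LYP-D3(BJ)/def2-SVP as the reference, M06-2X/6-311+G(d,p)//B3LYP-D3(BJ)/def2-SVP gives a barrier, counted from the reactant at its lowest located minimum, that is 2.2 kcal/mol higher, in electronic energy in the gas phase.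

B: Two names remain. Take ωB97X-D/6-311+G(d,p) next.

A: On the same geometries the step has a barrier that comes to 11.7 kcal/mol above the reactant at its lowest located minimum, in electronic energy at ωB97X-D/6-311+G(d,p)//B3LYP-D3(BJ)/def2-SVP in the gas phase. Between the ends of the step lies a -57.6 kcal/mol reaction energy between the reactant and the product, each at its lowest located minimum, in electronic energy at ωB97X-D/6-311+G(d,p)//B3LYP-D3(BJ)/def2-SVP in the gas phase.

B: Against the reference?

A: With B3LYP-D3(BJ)/def2-SVP as the reference, ωB97X-D/6-311+G(d,p)//B3LYP-D3(BJ)/def2-SVP moves the barrier, counted from the reactant at its lowest located minimum, by no more than 0.9 kcal/mol, in electronic energy in the gas phase: the two values count as about the same.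

B: That leaves ωB97M-V/def2-TZVP. What does it give?

A: On those same structures the step has a barrier that comes to 14.2 kcal/mol above the reactant at its lowest located minimum, in electronic energy at ωB97M-V/def2-TZVP//B3LYP-D3(BJ)/def2-SVP in the gas phase. Its two ends come out with a -55.7 kcal/mol reaction energy between the reactant and the product, each at its lowest located minimum, in electronic energy at ωB97M-V/def2-TZVP//B3LYP-D3(BJ)/def2-SVP in the gas phase.

B: And the last shift?

A: With B3LYP-D3(BJ)/def2-SVP as the reference, ωB97M-V/def2-TZVP//B3LYP-D3(BJ)/def2-SVP gives a barrier, counted from the reactant at its lowest located minimum, that is 3.4 kcal/mol higher, in electronic energy in the gas phase.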